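`[CH3:8][OH:7].FC(F)[C:2](C(F)(F)F)=[O:5]`

Both reactions start from the same alcohol, `CO`, and from a ketone whose carbonyl carbon C2 bears a trifluoromethyl group. Drawn with the difluoromethyl ketone `O=C(C(F)F)C(F)(F)F`, the reaction is `[CH3:8][OH:7].FC(F)[C:2](C(F)(F)F)=[O:5]>>[CH2:8]=[O:7].FC(F)[C@@H:2](C(F)(F)F)[OH:5]`. Reading the labels, H8 moves from C8 to C2 and H7 moves from O7 to O5, and the alcohol ends as `[CH2:8]=[O:7]`. In the same step, H8-C2 and H7-O5 form, H8-C8 and O7-H7 break, C8-O7 rises to a double bond and C2-O5 drops to a single bond.

The other ketone is `CC(C)C[C:2](=[O:5])C(F)(F)F`. The one thing changed is the second group on C2: difluoromethyl in one reaction, isobutyl in the other. That group sits directly on C2, an atom that gains a bond. What does the swap do to the barrier? How far has each bond come at each transition state? What charge sits on C2? Where does each step end?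

Energies come in here, and they need a common footing: unless something else is named, an energy here is an electronic energy at ωB97M-V/def2-TZVP on geometries from B3LYP-D3(BJ)/def2-SVP in the gas phase, and a barrier is counted from the separated molecules. For the swap of groups, going from the difluoromethyl member to the isobutyl member raises the barrier in electronic energy above the separated molecules at ωB97M-V/def2-TZVP//B3LYP-D3(BJ)/def2-SVP in the gas phase by 6.2 kcal/mol, from 23.5 kcal/mol to 29.7 kcal/mol.

Now the two transition states. Charges are IAO charges and bond orders are Wiberg bond orders in the IAO basis, at B3LYP-D3(BJ)/def2-SVP. In the calculation, the transition state is central in both members. The changed group stands on C2. The bond to ask about next is H8-C2, the new one at that carbon. Its partner in the transfer of H8 is H8-C8, and H8-C8 and H8-C2 are about equally far along at the transition state of the difluoromethyl member. H7 moves between O7 and O5 in the same step, and H8-C2 and H7-O5 are about equally far along at the transition state of the difluoromethyl member, while at the transition state of the difluoromethyl member, H7-O5 and O7-H7 are about equally far along. Turning to the other group, H8-C2, H7-O5, H8-C8 and O7-H7 are about equally far along at the transition state of the isobutyl member. Setting the two side by side, the two members are about the same in the share of its change in bond order that H8-C2 has made, the share of its change in bond order that H7-O5 has made, the share of its change in bond order that H8-C8 has made, the share of its change in bond order that O7-H7 has made, the charge on H8, the charge on C8, the charge on O7, the charge on H7 and the charge on O5, all at the transition state.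

The one reacting atom left is C2, the carbon that carries the changed group. The charge on C2 at the transition state of the isobutyl member, 0.22 e, is more positive than that at the transition state of the difluoromethyl member, 0.17 e.

Then the end of each step, with the products relaxed and apart. The reaction energy in electronic energy between the separate, relaxed molecules of the two sides at ωB97M-V/def2-TZVP//B3LYP-D3(BJ)/def2-SVP in the gas phase for the isobutyl member, 0.7 kcal/mol, is higher than that for the difluoromethyl member, -7.3 kcal/mol.

A second pair of barriers remains. The barrier in electronic energy above the separated molecules at B3LYP-D3(BJ)/def2-SVP in the gas phase for the isobutyl member, 19.9 kcal/mol, is higher than that for the difluoromethyl member, 13.4 kcal/mol.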